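Ha-Hb is the one bond of dihydrogen, `[H][H]`, and the opening step breaks it. Which atoms of the partner take up the two hydrogens?

The partner is `C[C-](N)/[NH+]=N/O`, with labels `C[C-:6]([NH2:8])/[NH+:1]=[N:5]/O`. Read it from left to right. A methyl group stands on C6, and C6 also bears the amino nitrogen N8 and a formal negative charge. C6 is bonded to N1, which has one hydrogen and a formal positive charge. N1 is drawn with a double bond to N5, and N5 bears a hydroxyl group. C6 and N5 are the two outer atoms of a three-atom unit with N1 in the middle. The computed step uses exactly these outer atoms: in step 1 C6-Hb and N5-Ha form and Ha-Hb breaks.

What molecule does that give? It gives `CC(N)NNO`, with labels `C[CH:6]([NH2:8])[NH:1][NH:5]O`. Here C6 has four single bonds, to the methyl carbon, to N8, to N1 and to Hb. N5 has Ha beside its hydroxyl group and its bond to N1. The two formal charges of the reactant are gone. The nitrogen-nitrogen bond that was drawn double in the reactant is drawn single in the product. Two molecules have become one open chain, in which every bond is drawn single.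

What does the saddle point between these two pictures look like? The optimised structure has C6-Hb at 1.68 Å and N5-Ha at 1.50 Å and Ha-Hb at 0.94 Å at the saddle point of step 1.

How much bonding do such distances carry? A word on terms: by bond order is meant the Wiberg bond order in the IAO basis, by charge the IAO charge, at B3LYP-D3(BJ)/def2-SVP on the data set's geometries. On that scale the picture has C6-Hb with a bond order of 0.32 at the saddle point of step 1, N5-Ha with a bond order of 0.38 and Ha-Hb with a bond order of 0.55.

What of the bond between C6 and N1, which is drawn single on both sides of this step? The calculation finds C6-N1 with a bond order of 1.23.

What is a label worth once the next step takes up this product?

An atom keeps its label through the whole chain. Among like atoms of a molecule, which one carries a label on is our convention, no finding.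

Which parts of `C[CH:6]([NH2:8])[NH:1][NH:5]O` does the second step work on? In this molecule C6 bears the amino nitrogen N8. N5 bears Ha. N8 and Ha are linked by the row of atoms C6, N1 and N5, so they sit at the two tips of a five-atom row. An amino nitrogen that takes up a hydrogen and lets go of its carbon becomes ammonia. The computed step does just this: in step 2 N8-Ha forms and C6-N8 and N5-Ha break.

What are the products? They are `C[CH-]/[NH+]=N\O`, with labels `C[CH-:6]/[NH+:1]=[N:5]\O`, and ammonia, `N`, with labels `[NH3:8]`. In ammonia N8 has Ha beside the two hydrogens of the former amino group. In the carbon-bearing product C6 keeps the methyl group, Hb and N1, and it is drawn with a formal negative charge. N1 is drawn with a formal positive charge and with a double bond to N5. N5 keeps its hydroxyl group and has no hydrogen of its own. The slashes of the drawing place C6 and the hydroxyl group on one side of that double bond.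

How far apart are the reacting atoms at the second saddle point? There the computed geometry has N8-Ha at 1.11 Å and C6-N8 at 1.94 Å and N5-Ha at 1.66 Å at the saddle point of step 2. In bond orders this picture has N8-Ha with a bond order of 0.68, C6-N8 with a bond order of 0.47 and N5-Ha with a bond order of 0.24.

And the bond between C6 and N1, drawn single in the reactant and in the product alike? Beside the three others stands C6-N1 with a bond order of 1.36 at the saddle point of step 2.

What has changed across both steps?

From the first structure to the last, by the labels: C6-Hb and N8-Ha are there at the end and were not at the start; Ha-Hb and C6-N8 were there at the start and are not at the end; N5-Ha forms and breaks again on the way.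

What do these pictures cost in energy, and by which convention are the energies counted?

At B3LYP-D3/TZVP in the gas phase, all energies are electronic energies, without zero-point or thermal corrections; a barrier counts from the side before its step, each molecule optimised on its own. The energies are the RGD1 data set's own, at B3LYP-D3/TZVP; the set tied each saddle point to its reaction by a trained classifier and reports no path followed from any of them at a DFT level; bond orders and charges are ours, at B3LYP-D3(BJ)/def2-SVP on its geometries.

What does laying the two steps end to end amount to?

The numbers do not say that a molecule would take this road: the data set holds each step as an entry of its own, and the joining is ours: one entry's product is the next entry's reactant, and its energies in the two entries agree within 0.05 kcal/mol. In kcal/mol, with the starting molecules at zero: step 1 climbs 23.2 to 23.2 and ends at -38.9; step 2 climbs 50.7 to 11.8 and ends at -14.5.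

How is one of these heights made? For the second saddle point: the product of step 1 lies 38.9 kcal/mol below the starting molecules; step 2's barrier is 50.7 kcal/mol; so its saddle point lies 11.8 kcal/mol above the starting molecules.

Where is the top of this road? The highest point of this chain is the saddle point of step 1, 23.2 kcal/mol above the starting molecules.

Between which two points lies the largest rise? The largest rise from a point of this chain to a later saddle point is 50.7 kcal/mol, from the product of step 1 to the saddle point of step 2.

Where do the products stand? This chain ends 14.5 kcal/mol below the starting molecules.

Which step has the largest barrier, and is its saddle point also the top? Step 2 has the largest barrier, 50.7 kcal/mol, which is also the largest rise to any later saddle point: judged by electronic energy, it is the slowest step of this chain. The slowest step of this chain is not its highest point: step 2 has the largest barrier, and the highest point is the saddle point of step 1.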